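`C#CC1=CC[O:2][CH2:4]1`

Two hydrogens, H4a and H4b, sit on C4 of the reactant, `C#CC1=CC[O:2][CH2:4]1`. C4 has two neighbours in the ring: on one side the ring oxygen O2, on the other a carbon of the ring double bond, and that alkene carbon also carries the ethynyl group. O2 carries no hydrogen; its second neighbour is a ring methylene group, which links it to the other alkene carbon. The ring is five-membered and holds one oxygen. The step as drawn is `C#CC1=CC[O:2][CH2:4]1>>C#CC1=CC[O+:2]=[C-:4]1.[H][H]`. Steps of two public data sets, computed anew, with the same pattern of forming, breaking and order-changing bonds between the same elements make up its class.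

No partner comes in from outside: one molecule gives two. Both hydrogens leave the same carbon. The C4-H4b bond breaks, the C4-H4a bond breaks, and the H4b-H4a bond forms, which gives a hydrogen molecule, `[H][H]`. At the saddle point C4, H4a and H4b form a ring of three atoms, and O2 lies outside that ring. The other product, `C#CC1=CC[O+:2]=[C-:4]1`, keeps the five-membered ring, the ring double bond and the ethynyl group. New in it is the O2-C4 bond, which rises to a double bond. O2 now bears a formal positive charge, and C4, with no hydrogen left on it, bears a formal negative charge.

On geometries from B3LYP-D3(BJ)/def2-SVP throughout: electronic energies in the gas phase, with barriers from the minimum at the reactant end of the path. The barrier of this step: 82.3 kcal/mol at B3LYP/def2-SVP; 81.6 kcal/mol at B3LYP-D3(BJ)/def2-SVP; the move, -0.7 kcal/mol. Of its class 75 steps are computed alike: for them that move has a median of -0.7 kcal/mol, and eight of ten lie between -0.9 kcal/mol and -0.5 kcal/mol: this step lies inside that span. For a next step of this class computed alike: add the class's median to the barrier at B3LYP/def2-SVP and allow for 0.2 kcal/mol: in eight of ten or more of these steps the sum lay that near the barrier at B3LYP-D3(BJ)/def2-SVP. For this step the sum is 81.6 kcal/mol and the barrier at B3LYP-D3(BJ)/def2-SVP 81.6 kcal/mol: 0.0 kcal/mol apart, within the allowance; taken as it is, the barrier at B3LYP/def2-SVP misses that at B3LYP-D3(BJ)/def2-SVP by 0.7 kcal/mol; this step is itself among the 75 steps counted.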